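`CCC[C:8]#[C:1][CH2:2][O:7][CH:6]=[CH2:5]`

Start with the ring of atoms in which the bonds change. Follow it round with me: C5, C6, O7, C2, C1, C8, and back to C5. At the saddle point these reacting atoms form a ring of six. The whole step is `CCC[C:8]#[C:1][CH2:2][O:7][CH:6]=[CH2:5]>>CCC[C:8]([CH2:5][CH:6]=[O:7])=[C:1]=[CH2:2]`.

What does the reactant `[CH2:5]=[CH:6][O:7][CH2:2][C:1]#[C:8]CCC` offer you? A vinyl group on O7, a methylene C2 on the other side of that oxygen, and then the triple bond between C1 and C8, with a propyl chain on C8. The product is `[CH2:2]=[C:1]=[C:8]([CH2:5][CH:6]=[O:7])CCC`. Read the changes off the two drawings. C5-C8 forms. O7-C2 breaks. C6-O7 rises to a double bond, and the aldehyde appears. C2-C1 rises to a double bond. C5-C6 drops to a single bond. C1-C8 goes from triple to double, so C1 is now the middle carbon of an allene.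

One bond made, one bond cut, four bonds changed in order. How high is the barrier for that? And how does the answer depend on the level you ask? Before any energy, fix the convention: unless something else is named, an energy here is an electronic energy at B3LYP-D3(BJ)/def2-SVP in the gas phase, and a barrier is counted from the reactant at its lowest located minimum. The saddle point and the minima on both sides were optimised there, and every other level is a single point on those geometries.

At the geometry's own level you find a barrier in electronic energy above the reactant at its lowest located minimum at B3LYP-D3(BJ)/def2-SVP in the gas phase that comes to 28.8 kcal/mol. For the step as a whole, this goes with a reaction energy of -20.8 kcal/mol in electronic energy between the separate, relaxed molecules of the two sides at B3LYP-D3(BJ)/def2-SVP in the gas phase.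

Now take the other levels by name. What of the Minnesota one? On those geometries the calculation yields a barrier in electronic energy above the reactant at its lowest located minimum at M06-2X/6-311+G(d,p)//B3LYP-D3(BJ)/def2-SVP in the gas phase that comes to 33.3 kcal/mol. Against the starting value, in electronic energy in the gas phase, the change from B3LYP-D3(BJ)/def2-SVP to M06-2X/6-311+G(d,p)//B3LYP-D3(BJ)/def2-SVP raises the barrier, counted from the reactant at its lowest located minimum, by 4.5 kcal/mol.

Next you meet a barrier in electronic energy above the reactant at its lowest located minimum at ωB97M-V/def2-TZVP//B3LYP-D3(BJ)/def2-SVP in the gas phase that comes to 33.1 kcal/mol. Here, in electronic energy in the gas phase, the change from B3LYP-D3(BJ)/def2-SVP to ωB97M-V/def2-TZVP//B3LYP-D3(BJ)/def2-SVP raises the barrier, counted from the reactant at its lowest located minimum, by 4.3 kcal/mol.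

Then one of the remaining family, where the computed value is a barrier in electronic energy above the reactant at its lowest located minimum at ωB97X-D/6-311+G(d,p)//B3LYP-D3(BJ)/def2-SVP in the gas phase that comes to 32.8 kcal/mol. And the shift? In electronic energy in the gas phase, the change from B3LYP-D3(BJ)/def2-SVP to ωB97X-D/6-311+G(d,p)//B3LYP-D3(BJ)/def2-SVP raises the barrier, counted from the reactant at its lowest located minimum, by 3.9 kcal/mol.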